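Which bonds have to be broken and which made when `O=C[C@H]1[C@H](c2ccco2)[C@H:5]2[C:8](=O)[O:7][C@@H:4]1[CH:6]=[CH:3]2>>O=[C:8]=[O:7].O=C[C@H]1[C@H](c2ccco2)[CH:5]=[CH:3][CH:6]=[CH:4]1` runs from left to right?

C5-C8 and C4-O7 break, while C5-C3, C6-C4 and O7-C8 each rise to a double bond and C3-C6 drops to a single bond. The step drawn here, read from left to right, is a retro-Diels-Alder loss of carbon dioxide from the bicyclic adduct of a 2-pyrone and an alkene. The reactant holds a six-membered carbon ring in which C5 and C4 stand opposite each other and are also linked through a two-atom lactone bridge of C8 and O7. C8 is the carbonyl carbon of that bridge, double-bonded to an oxygen of its own, and O7 is the bridge oxygen, singly bonded to C8 and to C4. C5 and C4 each carry one hydrogen. Beside C5 stands the ring carbon that bears the furan ring, attached at the furan carbon next to its oxygen; beside C4 stands the ring carbon that bears the formyl group. The remaining path from C5 to C4 runs through C3 and C6, joined by a double bond, each with one hydrogen. On the right, the six-membered ring is a cyclohexadiene whose two double bonds are joined by C3-C6, and C8 holds two double bonds to oxygen in the carbon dioxide.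

Every barrier here is an electronic energy at B3LYP-D3(BJ)/def2-SVP; the structures are the gas-phase ones throughout, and a solvent model is laid on them in single-point calculations; the zero of every barrier is the reactant at its lowest located minimum. The barrier of this step is 32.4 kcal/mol in the gas phase, 30.9 kcal/mol in a conductor-like polarizable continuum model of toluene: the change of medium shifts the barrier by -1.5 kcal/mol. Among the steps counted for the class, 400 in all, the shifts centre on a median of -0.9 kcal/mol, with eight of ten inside -1.2 kcal/mol to -0.3 kcal/mol; this step is one of the counted; it lies below that span. With a further step of the class in view, take 0.9 kcal/mol off the value in the gas phase, and the result estimates that step's barrier in the conductor-like model of toluene; that estimate has a margin of 0.6 kcal/mol, the farthest that the span runs from its median; that margin is on the change of medium alone; the margin of this class is larger than half of its median shift (0.6 kcal/mol against 0.9 kcal/mol): in eight of ten counted steps the barrier shifts the same way, by -1.2 kcal/mol at one end and -0.3 kcal/mol at the other. For the step at hand, 32.4 kcal/mol less 0.9 kcal/mol gives 31.5 kcal/mol; computed in the conductor-like model of toluene, the barrier is 30.9 kcal/mol; the gap, 0.6 kcal/mol, lies inside the margin; the barrier in the gas phase, left as it is, lies 1.5 kcal/mol from the value computed in the conductor-like model of toluene; the margin goes by the span's longer side, so a step past the end that lies nearer the median may still be inside it.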